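`[H]/N=[C:7](/C/[CH:3]=[CH:4]\O)[O:2]C`

Bonds to keep straight for this step: C7-C3 forms, C4-O2 forms, C7-O2 breaks, and C4-C3 drops to a single bond. The whole thing written out is `[H]/N=[C:7](/C/[CH:3]=[CH:4]\O)[O:2]C>>[H]/N=[C:7]1/C[CH:3]1[CH:4](O)[O:2]C`.

Reading the reactant `[H]/N=[C:7](/C/[CH:3]=[CH:4]\O)[O:2]C`: C7 is the imine carbon. It carries the methoxy oxygen O2 and a methylene group, and that methylene group leads on to C3. C3 is doubly bonded to C4, and C4 bears the hydroxyl group. In the product `[H]/N=[C:7]1/C[CH:3]1[CH:4](O)[O:2]C` the methoxy group has left C7 and sits on C4, next to the hydroxyl group. C7 is now joined to C3, and with the methylene carbon between them a three-membered carbon ring has closed, with the imine nitrogen still doubly bonded to C7 outside that ring. So the methoxy group moves from one carbon to another while the alkene is used up on both of its ends.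

At the saddle point the reacting atoms C7, C3, C4 and O2 form a ring of four atoms. Note to self on the setup: the saddle point and the minima on both sides were optimised at B3LYP-D3(BJ)/def2-SVP in the gas phase, and every other level is a single point on those structures.

Questions I want answered here. How high is the barrier for this methoxy shift with ring closure? How many kilocalories does the number differ by when the energy is taken at each of the other levels? What does the reaction energy come to at each of them?

Convention for everything below: unless something else is named, an energy here is an electronic energy at B3LYP-D3(BJ)/def2-SVP in the gas phase, and a barrier is counted from the minimum at the reactant end of the path.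

Shifts before absolute values, starting with the level that shares the basis set of the geometry. Set against B3LYP-D3(BJ)/def2-SVP, B3LYP/def2-SVP//B3LYP-D3(BJ)/def2-SVP moves the barrier, counted from the minimum at the reactant end of the path, by 0.5 kcal/mol, which counts as about the same, both in electronic energy in the gas phase. Next the two levels with the triple-zeta basis set. Set against B3LYP-D3(BJ)/def2-SVP, M06-2X/def2-TZVP//B3LYP-D3(BJ)/def2-SVP raises the barrier, counted from the minimum at the reactant end of the path, by 3.1 kcal/mol, both in electronic energy in the gas phase. For the remaining level, set against B3LYP-D3(BJ)/def2-SVP, ωB97M-V/def2-TZVP//B3LYP-D3(BJ)/def2-SVP raises the barrier, counted from the minimum at the reactant end of the path, by 1.6 kcal/mol, both in electronic energy in the gas phase.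

Now the barriers themselves, same order of levels: keeping the structures of the saddle point and of the minima on both sides as B3LYP-D3(BJ)/def2-SVP gave them, the barrier in electronic energy above the minimum at the reactant end of the path in the gas phase is 76.8 kcal/mol at B3LYP-D3(BJ)/def2-SVP, 77.3 kcal/mol at B3LYP/def2-SVP, 79.9 kcal/mol at M06-2X/def2-TZVP and 78.4 kcal/mol at ωB97M-V/def2-TZVP.

Reaction energies get their own paragraph, again in that order. For the geometry's own level the calculation finds a 23.4 kcal/mol reaction energy in electronic energy between the minima at the two ends of the path at B3LYP-D3(BJ)/def2-SVP in the gas phase. The single point next in line yields a 22.2 kcal/mol reaction energy in electronic energy between the minima at the two ends of the path at B3LYP/def2-SVP//B3LYP-D3(BJ)/def2-SVP in the gas phase. Then comes a 20.5 kcal/mol reaction energy in electronic energy between the minima at the two ends of the path at M06-2X/def2-TZVP//B3LYP-D3(BJ)/def2-SVP in the gas phase. The final entry for my notes is a 21.5 kcal/mol reaction energy in electronic energy between the minima at the two ends of the path at ωB97M-V/def2-TZVP//B3LYP-D3(BJ)/def2-SVP in the gas phase.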